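`C[C:7]#[N+:6][O-:3].Fc1ccc([C:8](c2ccccc2)=[S:2])cc1`

Two bonds have to be made here, C7-S2 and O3-C8, and you can read both off the drawing: `C[C:7]#[N+:6][O-:3].Fc1ccc([C:8](c2ccccc2)=[S:2])cc1>>C[C:7]1=[N:6][O:3][C@@:8](c2ccccc2)(c2ccc(F)cc2)[S:2]1`. The step drawn here, read from left to right, is a 1,3-dipolar cycloaddition of a nitrile oxide to a thiocarbonyl group.

What are you looking at on the left? The molecule `C[C:7]#[N+:6][O-:3]` is the nitrile oxide: a methyl group on C7, a triple bond from C7 to N6, and O3 on N6, with a formal plus charge on N6 and a formal minus charge on O3. Its partner, `Fc1ccc([C:8](=[S:2])c2ccccc2)cc1`, is a thioketone: C8 carries a phenyl ring and a para-fluorophenyl ring and is double-bonded to S2.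

And on the right? You find one molecule, `C[C:7]1=[N:6][O:3][C@@:8](c2ccccc2)(c2ccc(F)cc2)[S:2]1`, with a five-membered ring and no formal charges. Go round that ring: C7, bearing the methyl group, is double-bonded to N6, N6 is bonded to O3, O3 to C8, C8 to S2, and S2 is bonded to C7.

What has to be broken? No pair of atoms comes apart. C7-N6 is a triple bond on the left and a double bond on the right, and S2-C8 drops to a single bond.

What about the neighbours of the two carbons? C7 has two on the left and three on the right. C8 has three on the left and four on the right: O3, S2 and the two different aryl rings. That makes C8 a stereocentre, and the product is drawn as one enantiomer.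

All energies are electronic energies in the gas phase; a reaction energy is the difference between the separate, relaxed molecules of the two sides; only the level of the energy changes: the geometries are those of B3LYP-D3(BJ)/def2-SVP. This step's reaction energy is -33.5 kcal/mol at B3LYP-D3(BJ)/def2-SVP and -30.6 kcal/mol at B3LYP-D3(BJ)/def2-TZVP: a shift of +2.9 kcal/mol. Within the class, over 71 counted steps, shifts run from +1.0 kcal/mol to +3.2 kcal/mol in eight cases of ten, with a median of +2.3 kcal/mol; this step, one of those counted, lies inside that span. For a further step in this class, the class's rule gives its reaction energy at B3LYP-D3(BJ)/def2-TZVP as the one at B3LYP-D3(BJ)/def2-SVP plus 2.3 kcal/mol, give or take 1.3 kcal/mol (how far the span above reaches from its median); such a margin covers the move from one level to the other and says nothing of the error left at the second. On this step: -33.5 kcal/mol plus 2.3 kcal/mol gives -31.2 kcal/mol, where B3LYP-D3(BJ)/def2-TZVP gives -30.6 kcal/mol, a gap of 0.6 kcal/mol, inside the margin. With the geometries unchanged, a better level, ωB97M-V/def2-TZVP, gives this step a reaction energy of -42.3 kcal/mol.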